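At the reactant end of the path, before any bond has started to change, two separate molecules are present, and the step as drawn runs `COC(=O)[N-:9][N+:8](C)=[CH2:6].C[CH:2]=[CH2:5]>>COC(=O)[N:9]1[N:8](C)[CH2:6][C@@H:2](C)[CH2:5]1`. The step drawn here, read from left to right, is a 1,3-dipolar cycloaddition of an azomethine imine to an alkene.

What is the azomethine imine as drawn? It is a chain of three atoms: C6, N8 and N9. C6 is a methylene end, doubly bonded to N8. N8 bears the formal positive charge and a methyl group. N9 is singly bonded to N8, bears the formal negative charge and carries the ester group, a methoxycarbonyl unit joined through its carbonyl carbon. N9 has no hydrogen.

And the alkene? It is propene. C5 is its methylene end, and C2 is the carbon doubly bonded to C5. C2 bears one hydrogen and the methyl group.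

Which bonds form between the two molecules? Two new bonds are drawn. C6-C2 forms between the methylene end of the azomethine imine and the methyl-bearing carbon of the alkene. N9-C5 forms between the ester-bearing nitrogen and the methylene end of the alkene.

Which bonds change without forming? C6-N8 drops to a single bond, and C2-C5 drops to a single bond. Nothing drawn breaks outright. N8 and N9 stay bonded to each other, and the product carries neither formal charge.

What groups stand at the reacting atoms? C6 and C5 bear two hydrogens each and no other group. C2 has its methyl group, N8, next to C6, has its methyl group, and N9 has the ester group.

What does the product look like? It has a five-membered ring of N9, N8, C6, C2 and C5. C6 lies between N8 and C2, and C5 lies between C2 and N9, so C2 is the ring atom flanked by the two methylene units. C2 is a stereocentre, drawn with one configuration.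

What shape does the saddle point between the two ends have? It is endo.

How far a bond has come means the share that it has made of its change in Wiberg bond order between the path's two ends; energies are electronic, at B3LYP-D3(BJ)/def2-SVP, in the gas phase, counted from the complex of the two partners. The barrier comes to 9.9 kcal/mol, the reaction energy to -40.6 kcal/mol. The saddle point in numbers: C6-C2 2.26 Å (bond order 0.34) and N9-C5 2.26 Å (bond order 0.28).

At the saddle point the two forming bonds have come 32% of their way on the mean; its class, 120 steps computed alike, has a median of 31%, with eight of ten from 27% to 34%: this step lies inside that span. These steps split at their median reaction energy, -37.5 kcal/mol: the more downhill half has its saddle points at a median of 31%, the other half at 32%: within a point of each other: in this class the two halves do not part; this step is of the more downhill half. The 87 classes computed alike, cut in three by their median reaction energies: in the most downhill third (-107.9 kcal/mol to -31.5 kcal/mol) the classes' saddle points lie at a median of 27%, in the middle third at 39%, in the third at the uphill end (-9.5 kcal/mol to +39.7 kcal/mol) at 51%; this step's class, at -37.5 kcal/mol, is of the first third; for related steps textbooks know this direction, the more downhill the earlier the saddle point, as the Hammond postulate. In this step's class the bonds have come within 4 points of the class's median in eight of ten or more of the steps: so much to allow for on a next step of the class.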